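`CC(C)(C)[CH:1]=[C:8]=O.ClC=[C:3]=[O:5]`

C1-C3 and C8-O5 have to be made in `CC(C)(C)[CH:1]=[C:8]=O.ClC=[C:3]=[O:5]>>CC(C)(C)[C@@H:1]1[C:8](=O)[O:5]/[C:3]1=C/Cl`, and nothing has to break outright. C1-C8 drops to a single bond. C3-O5 drops to a single bond. Now I trace the new ring. C1 binds C3, C3 binds O5, O5 binds C8, and C8 binds C1. The product carries a four-membered ring. The tert-butyl group stays on C1. The chlorine stays on the carbon outside the ring, and that carbon keeps its double bond to C3. C8 keeps its other oxygen as a carbonyl group. That settles the connectivity.

The step drawn here, read from left to right, is a [2+2] cycloaddition of two ketenes to a 4-alkylidene beta-lactone (the diketene type).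

So I have the step. Now the energy. How high is the saddle point between the two ketenes? Which number do I mean when I say "the barrier"? What happens to that number when the structures stay put and only the level changes? I fix my convention before I quote anything. Energies are given in electronic energy at ωB97M-V/def2-TZVP//B3LYP-D3(BJ)/def2-SVP in the gas phase, unless something else is named, and a barrier is counted from the separated molecules. The two ketenes face a 16.4 kcal/mol barrier in electronic energy above the separated molecules at ωB97M-V/def2-TZVP//B3LYP-D3(BJ)/def2-SVP in the gas phase.

That is my reference. On to the second question. I keep the same geometries and line up the levels side by side. Keeping the structures of the saddle point and of the minima on both sides as B3LYP-D3(BJ)/def2-SVP gave them, the barrier in electronic energy above the separated molecules in the gas phase is 13.3 kcal/mol at B3LYP-D3(BJ)/def2-SVP, 13.2 kcal/mol at B3LYP-D3(BJ)/6-31G(d), 15.5 kcal/mol at M06-2X/6-31G(d), 18.0 kcal/mol at ωB97X-D/def2-TZVP and 16.4 kcal/mol at ωB97M-V/def2-TZVP.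

Now I take the shifts in turn, each against the level that made the geometries. I start with the level that shares its functional. Set against B3LYP-D3(BJ)/def2-SVP, B3LYP-D3(BJ)/6-31G(d)//B3LYP-D3(BJ)/def2-SVP moves the barrier, counted from the separated molecules, by 0.0 kcal/mol, which counts as about the same, both in electronic energy in the gas phase. I note that and go on to the next level. Set against B3LYP-D3(BJ)/def2-SVP, M06-2X/6-31G(d)//B3LYP-D3(BJ)/def2-SVP raises the barrier, counted from the separated molecules, by 2.2 kcal/mol, both in electronic energy in the gas phase. I note that too and take one more. Set against B3LYP-D3(BJ)/def2-SVP, ωB97X-D/def2-TZVP//B3LYP-D3(BJ)/def2-SVP raises the barrier, counted from the separated molecules, by 4.7 kcal/mol, both in electronic energy in the gas phase.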